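Which bonds change in this step, and what sits at the atoms that react?

Start from the groups on the reacting atoms, as drawn in `C[C:7](=[O:2])[N:6](C)[Si:4](C)(C)CC#N>>C/[C:7]([O:2][Si:4](C)(C)CC#N)=[N:6]\C`. As drawn, from left to right, this step is a 1,3-shift of a silyl group from nitrogen to oxygen.

The left-hand molecule is an amide. Its carbonyl carbon C7 carries a methyl group, the doubly bonded oxygen O2 and the nitrogen N6. N6 has three partners: C7, a methyl group and the silicon Si4. Si4 has four neighbours: N6, two methyl groups and a cyanomethyl group, which is a methylene carbon joined to the carbon of a cyano group. O2 has C7 as its one partner on this side.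

The right-hand molecule is an isomer of the first. There O2 stands between C7 and Si4, and N6 has two partners, C7 and its methyl group. Each side is a neutral molecule with no formal charge.

Now the bonds, read across the arrow. Si4-O2 is the new bond on the product side, and Si4-N6 is lost. N6-C7 rises to a double bond. C7-O2 drops to a single bond.

One set of geometries, optimised at B3LYP-D3(BJ)/def2-SVP, serves both levels; all energies are electronic energies in the gas phase; a reaction energy is the difference between the reactant and the product, each at its lowest located minimum. This step's reaction energy reads 3.6 kcal/mol at B3LYP/def2-SVP and 5.4 kcal/mol at B3LYP-D3(BJ)/def2-SVP; the shift is +1.8 kcal/mol. Among the 198 steps counted for this class, the median shift is +1.9 kcal/mol and eight of ten fall between +1.0 kcal/mol and +3.6 kcal/mol; among those counted, this step lies inside that span. Given a further step of the class, add 1.9 kcal/mol to its reaction energy at B3LYP/def2-SVP to estimate the one at B3LYP-D3(BJ)/def2-SVP, allowing 1.7 kcal/mol, that span's farthest reach from its median; that margin is on the change of level alone. This step by the rule: 3.6 kcal/mol plus 1.9 kcal/mol comes to 5.5 kcal/mol; the calculation at B3LYP-D3(BJ)/def2-SVP has 5.4 kcal/mol, 0.1 kcal/mol away, inside the margin.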